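Step for these notes: `C[C:5](=[CH2:4])[CH2:1][O:8][S@@:7](=O)Cc1ccccc1>>C[C:5]([CH2:4][S:7](=O)(Cc1ccccc1)=[O:8])=[CH2:1]`. C1 is a methylene that carries O8, and its neighbour C5 bears a methyl group and the double bond to the terminal methylene C4. O8 ties C1 to S7, a stereocentre as drawn, which also holds a second oxygen, doubly bonded, and a benzyl group. As drawn, from left to right, this step is a [2,3] rearrangement of an allyl sulfinate to an allyl sulfone. In the reactant, sulfur has three neighbours, the benzyl carbon and two oxygens, and O8 alone links it to the allyl unit. As drawn, C1-O8 breaks and C4-S7 forms, which attaches the allyl unit to sulfur through the carbon at its other end. Inside that unit, C4-C5 drops to a single bond and C5-C1 rises to a double bond, and C1 becomes the new terminal methylene. O8-S7 rises to a double bond. The product's S7 carries two doubly bonded oxygens, which makes it a sulfone sulfur and no stereocentre. At the saddle point the reacting atoms form a ring of five atoms. Both barriers are electronic energies in the gas phase, counted from the reactant at its lowest located minimum, on geometries from B3LYP-D3(BJ)/def2-SVP. At B3LYP/def2-SVP this step's barrier is 35.1 kcal/mol, at B3LYP-D3(BJ)/def2-SVP 35.5 kcal/mol: a move by +0.4 kcal/mol. The median move among 98 steps of its class computed alike is -1.2 kcal/mol; the middle eight tenths reach from -2.2 kcal/mol to +0.3 kcal/mol: this step lies over the upper end of that span. A median move of -1.2 kcal/mol is less than the scatter around it: the allowance counts for more than the median; take what B3LYP/def2-SVP gives for the barrier of a next step computed alike, add the class's median, and the result estimates the B3LYP-D3(BJ)/def2-SVP barrier within an allowance of 1.5 kcal/mol: of the steps counted, eight of ten or more bear that out. By themselves this step's two barriers differ by 0.4 kcal/mol; the sum with the median is 33.9 kcal/mol, 1.6 kcal/mol the distance left: outside the allowance; here the barrier at B3LYP/def2-SVP taken as it is lies nearer than the sum. This step is not among the 98 steps counted.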